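`COC(=O)[C:5]#[N+:2][N-:8]C.C[CH:4]=[O:1]`

The ring in which the bonds change: at the saddle point the reacting atoms C5, N2, N8, C4 and O1 form a ring of five, and the whole reaction as drawn is `COC(=O)[C:5]#[N+:2][N-:8]C.C[CH:4]=[O:1]>>COC(=O)[C:5]1=[N:2][N:8](C)[C@H:4](C)[O:1]1`. As drawn, from left to right, this step is a 1,3-dipolar cycloaddition of a nitrile imine to a carbonyl group. The nitrile imine is `COC(=O)[C:5]#[N+:2][N-:8]C`, a three-atom chain of C5, N2 and N8. C5 carries the methyl ester group and is triple-bonded to N2, which has the formal plus charge. N8 has the formal minus charge and a methyl group. The carbonyl partner is acetaldehyde, `C[CH:4]=[O:1]`: C4 carries a methyl group and a hydrogen and is double-bonded to O1. Two bonds form, C5-O1 and N8-C4. C5-N2 drops to a double bond, and O1-C4 drops to a single bond. The product is `COC(=O)[C:5]1=[N:2][N:8](C)[C@H:4](C)[O:1]1`, with a new ring and no formal charges left. C4 is now a stereocentre bearing methyl, hydrogen, O1 and N8, and C5 bears the ester group, O1 and N2. In this class two molecules meet at the saddle point; its barriers here are measured from the separated molecules, at B3LYP-D3(BJ)/def2-SVP, gas phase, on that level's own geometries and harmonic frequencies. A barrier with zero-point energy is the electronic barrier plus the change in the energy that vibrations retain at absolute zero. In electronic energy the barrier is 4.3 kcal/mol, with zero-point energy 5.5 kcal/mol: this step's correction comes to +1.2 kcal/mol. Counted over 46 of the class's steps, the correction has a median of +1.4 kcal/mol; the middle four fifths reach from +0.8 kcal/mol to +1.9 kcal/mol; the step told here lies inside that range. With 1.4 kcal/mol added, the electronic barrier met the barrier with zero-point energy within 0.6 kcal/mol in at least four of five counted steps; the same serves for a further step of the class. Here: 4.3 kcal/mol plus 1.4 kcal/mol makes 5.7 kcal/mol, against 5.5 kcal/mol computed: 0.2 kcal/mol apart, inside the margin.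

How often such an estimate holds was counted on some computed cases of the class; for further cases it may hold less often.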